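Question: for the rearrangement `C[C:7](=[C:6]=O)[CH:1](O)[C:8](N)=O>>C/[C:7]([C:6](=O)[C:8](N)=O)=[CH:1]\O`, what does a reader of the structures alone anticipate for the transition state and the barrier, and what does the calculation give?

The forecaster could see the two drawn structures, the list of changing bonds, the level and the medium; it had no number of the calculation before it. The reactant `C[C:7](=[C:6]=O)[CH:1](O)[C:8](N)=O` has a ketene carbon C6 double-bonded to C7. C7 also bears a methyl group and the carbon C1, and C1 bears a hydroxyl group and the amide carbon C8. In the product `C/[C:7]([C:6](=O)[C:8](N)=O)=[CH:1]\O` the amide carbon C8 is bonded to C6, which is now a ketone carbon, and C7 is double-bonded to C1. Between the two pictures C8-C1 breaks and C6-C8 forms. C6-C7 drops to a single bond, and C7-C1 rises to a double bond. The reacting atoms C1, C7, C6 and C8 form a ring of four atoms at the transition state.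

The forecaster reasoned that the ketene carbon should welcome the incoming amide carbon. It reasoned that the hydroxyl group would support positive character building up on the carbon that gives up the amide group. The forecaster judged the product to be the stabler side, and it thought that this should bring the barrier down. The forecaster argued that an exchange of two strong carbon-carbon bonds at once in a four-centre arrangement would nevertheless be demanding, so it expected a barrier that reflects both considerations. Both partial bonds were expected to be stretched and alike in length, with the forming bond expected to be a little shorter than the breaking one. The transition state was expected to be central.

Now the geometry. The saddle point shows lengths of 2.18 Å for C8-C1 and 2.09 Å for C6-C8 at the transition state. On the two lengths side by side: C6-C8 at the transition state, 2.09 Å, is shorter than C8-C1, 2.18 Å. For what follows, charges are IAO charges and bond orders are Wiberg bond orders in the IAO basis, at B3LYP-D3(BJ)/def2-SVP on the data set's geometries. Around the ring the calculation gives a C8-C1 bond order of 0.33 at the transition state and a C6-C8 bond order of 0.34. The two backbone bonds show a C6-C7 bond order of 1.46 and a C7-C1 bond order of 1.18. On the share of change of each partial bond: C8-C1 stands at 64% of its change in bond order, and C6-C8 stands at 38% of its change in bond order. On average the two forming and breaking bonds stand at 51% of their change in bond order. The charges on three ring atoms come out as 0.28 e on C8, 0.34 e on C6 and 0.13 e on C1.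

The question of height comes next, and its convention has to be named: energies are given in electronic energy at B3LYP-D3/TZVP in the gas phase, unless something else is named, and a barrier is counted from the reactant as the data set optimised it on its own. The RGD1 data set gives the energies, at B3LYP-D3/TZVP; ours, on the set's geometries, are the bond orders and charges, at B3LYP-D3(BJ)/def2-SVP; the set assigned the saddle point to this reaction with a trained classifier, and it reports no path followed from it at a DFT level. The data set lists this step in the opposite direction: the side told here as the reactant is the one that it lists as the product, and the barrier told here is counted from the data set's own energies of the saddle point and of that side. For the step as told above the calculation gives a barrier in electronic energy at B3LYP-D3/TZVP in the gas phase (above the reactant as the data set optimised it on its own) that comes to 57.0 kcal/mol. Between the two sides it gives a -11.4 kcal/mol reaction energy in electronic energy at B3LYP-D3/TZVP in the gas phase (between the molecules of the two sides, each as the data set optimised it on its own). For the way back it gives a reverse barrier in electronic energy at B3LYP-D3/TZVP in the gas phase (above the product as the data set optimised it on its own) that comes to 68.3 kcal/mol.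

The verdicts, item by item. On the breaking bond: the blind forecast of 2.05 Å for C8-C1 at the transition state is 0.13 Å shorter than the calculated value and counts as a hit. On the forming bond: the forecast of 2.00 Å for C6-C8 is 0.09 Å shorter than the calculated value and counts as a hit. On the position of the transition state: the blind forecast that the transition state would be central holds: the saddle point is central. On the barrier: the blind forecast of 29.0 kcal/mol for the barrier in electronic energy at B3LYP-D3/TZVP in the gas phase (above the reactant as the data set optimised it on its own) lies 28.0 kcal/mol under the calculated value.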